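Start with the drawing and with what sits on the atoms that react: `C[C:2](C)=[N+:7]=[N-:6].CCC[C:4](C)=[CH2:9]>>CCC[C@@:4]1(C)[C:2](C)(C)[N:7]=[N:6][CH2:9]1`. C2 carries two methyl groups and a double bond to N7, and N7 is tied in turn to the end nitrogen N6. C4 carries a methyl group and a propyl group. Its double-bond partner C9 is a plain methylene end with nothing on it beyond its two hydrogens. The step drawn here, read from left to right, is a 1,3-dipolar cycloaddition of a diazo compound to an alkene. Two bonds form, C2-C4 and N6-C9. C2-N7 drops to a single bond, and C4-C9 drops to a single bond. The product is a five-membered ring of C2, N7, N6, C9 and C4, and it keeps a double bond between the two nitrogens.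

The forecaster reasoned that the two methyl groups would make C2 a strong nucleophilic end. It thought the alkene had no acceptor group to pull electrons, and it expected a barrier typical of an unactivated pair. The forecaster reasoned that C2-C4 would join two heavily substituted carbons. The alkyl groups on C2 and C4 should eclipse as that bond forms, and that eclipsing should add to the barrier. N6 going to the open methylene C9 was expected to cost little. For the whole step, the forecaster reasoned that trading two pi bonds for two sigma bonds should run downhill. The forecaster expected the two neighbouring substituted carbons to trim that gain, and it expected the lost help of the methyl groups on the diazo carbon to trim it too.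

Now the height of the climb. The setting, unless another is named: electronic energy, ωB97M-V/def2-TZVP//B3LYP-D3(BJ)/def2-SVP, the gas phase, with a barrier measured from the separated molecules. The calculation gives a barrier of 17.6 kcal/mol at ωB97M-V/def2-TZVP//B3LYP-D3(BJ)/def2-SVP in the gas phase, in electronic energy, above the separated molecules. The blind forecast of 22.0 kcal/mol for the barrier in electronic energy above the separated molecules at ωB97M-V/def2-TZVP//B3LYP-D3(BJ)/def2-SVP in the gas phase lies 4.4 kcal/mol over the calculated value.

The same structures can be handed to other methods. Keeping the structures of the saddle point and of the minima on both sides as B3LYP-D3(BJ)/def2-SVP gave them, the barrier in electronic energy above the separated molecules in the gas phase is 14.2 kcal/mol at B3LYP-D3(BJ)/def2-SVP, 22.3 kcal/mol at B3LYP/6-31G(d), 16.6 kcal/mol at M06-2X/6-311+G(d,p), 17.3 kcal/mol at ωB97X-D/6-311+G(d,p) and 17.6 kcal/mol at ωB97M-V/def2-TZVP. Each shift below starts from the structures' own method. In electronic energy in the gas phase, the change from B3LYP-D3(BJ)/def2-SVP to B3LYP/6-31G(d)//B3LYP-D3(BJ)/def2-SVP raises the barrier, counted from the separated molecules, by 8.1 kcal/mol. Next, in electronic energy in the gas phase, the change from B3LYP-D3(BJ)/def2-SVP to M06-2X/6-311+G(d,p)//B3LYP-D3(BJ)/def2-SVP raises the barrier, counted from the separated molecules, by 2.4 kcal/mol. The third comparison runs the same way: in electronic energy in the gas phase, the change from B3LYP-D3(BJ)/def2-SVP to ωB97X-D/6-311+G(d,p)//B3LYP-D3(BJ)/def2-SVP raises the barrier, counted from the separated molecules, by 3.1 kcal/mol.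

Last comes the surrounding medium, tried on the same barrier. For one solvent, going from the gas phase to a conductor-like polarizable continuum model of toluene at B3LYP-D3(BJ)/def2-SVP, in electronic energy, moves the barrier, counted from the separated molecules, by 0.5 kcal/mol: the two values count as about the same. With a second model of that solvent, going from the gas phase to the SMD (solvation model based on density) continuum model of toluene at B3LYP-D3(BJ)/def2-SVP, in electronic energy, moves the barrier, counted from the separated molecules, by 0.7 kcal/mol: the two values count as about the same. For another solvent, going from the gas phase to a conductor-like polarizable continuum model of acetonitrile at B3LYP-D3(BJ)/def2-SVP, in electronic energy, moves the barrier, counted from the separated molecules, by 0.9 kcal/mol: the two values count as about the same. With its second model, going from the gas phase to the SMD (solvation model based on density) continuum model of acetonitrile at B3LYP-D3(BJ)/def2-SVP, in electronic energy, moves the barrier, counted from the separated molecules, by 0.7 kcal/mol: the two values count as about the same.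

Where does the step lead? The path ends at the ring `CCC[C@]1(C)CN=NC1(C)C`. The step has a reaction energy of -34.8 kcal/mol at ωB97M-V/def2-TZVP//B3LYP-D3(BJ)/def2-SVP in the gas phase, in electronic energy, between the minima at the two ends of the path. The same path has a reaction energy of -25.3 kcal/mol at B3LYP-D3(BJ)/def2-SVP in the gas phase, in electronic energy, between the minima at the two ends of the path. The separate molecules show a reaction energy of -38.9 kcal/mol at ωB97M-V/def2-TZVP//B3LYP-D3(BJ)/def2-SVP in the gas phase, in electronic energy, between the separate, relaxed molecules of the two sides. The blind forecast of -30.0 kcal/mol for the reaction energy in electronic energy between the separate, relaxed molecules of the two sides at ωB97M-V/def2-TZVP//B3LYP-D3(BJ)/def2-SVP in the gas phase lies 8.9 kcal/mol over the calculated value.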